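A: Start with the drawn structures: `c1(ccc(cc1)[C@@H]([CH2:6][c:8]1cnccc1)O)OC.c1cccc2c1C([N:2](C2=O)[O:4])=O>>O[C@@H](c1ccc(OC)cc1)[CH:6][c:8]1cnccc1.C1([N:2](C(c2ccccc21)=O)[OH:4])=O`.

B: What is bonded to what around H6?

A: In the substrate, H6 is bonded to C6, a methylene carbon. C6 is bonded to C8 of the pyridine ring and to the carbon that bears the hydroxyl group and the methoxyphenyl ring. In the phthalimide oxyl, O4 is bonded to N2 and carries no hydrogen. As drawn, C6-H6 breaks and H6-O4 forms.

B: And the class of the step?

A: This is a hydrogen atom transfer to the phthalimide N-oxyl radical.

B: What was forecast from that alone?

A: The forecaster had the drawings, the changing bonds, the method and the questions, and no number. The forecaster reasoned that the electrophilic oxygen radical O4 would abstract H6 from the benzylic carbon C6. It reasoned that the new radical at C6 would be stabilised by delocalisation into the pyridine ring, much as in a benzyl radical. The forecaster concluded that the C6-H6 bond should be about as strong as the new H6-O4 bond.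

B: What would that imply for the two lengths at the transition state?

A: The forecaster expected a transition state nearly symmetric in bond order. The forecaster reasoned that a carbon-hydrogen bond is intrinsically longer than an oxygen-hydrogen bond, so C6-H6 should be the longer of the two.

B: And the barrier?

A: The forecaster thought the oxyl radical would benefit from charge transfer out of the substrate. It reasoned that the pyridine ring at C6 and the adjacent hydroxyl group would reduce this polar assistance, and that this should raise the barrier. The forecaster assumed that part of the binding between the partners would be lost at the saddle point. The forecaster inferred its figure from the intrinsic barrier expected for this oxyl abstracting a benzylic hydrogen.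

B: How high is it, then?

A: Counting starts at the complex of the two partners, in gas-phase electronic energy. The energies and structures rest on OrbMol v2 (a neural network potential). The potential imitates ωB97M-V/def2-TZVPD. A small network trained on like steps at the potential's target DFT level corrected each electronic energy. The calculation yields an activation barrier of 23.3 kcal/mol. The blind forecast of 13.5 kcal/mol for the barrier was 9.8 kcal/mol too low. Only one starting conformer and arrangement of the partners was followed.

B: And the energy of the step as a whole?

A: This step carries a 7.4 kcal/mol reaction energy from the first minimum to the last, with the products still together as one complex. At this level, and counted between the complexes, the step is more uphill than the forecast of about equal bond strengths implied.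

B: What do the heavy-atom bonds next to the reacting atoms show?

A: On the pyridine side, the optimised structures give C6-C8 of length 1.51 Å in the path's first minimum, a C6-C8 distance of 1.47 Å in the transition state and a C6-C8 distance of 1.41 Å at the path's product end. On the oxyl side, they give N2-O4 at 1.25 Å at the path's reactant end, an N2-O4 distance of 1.32 Å at the saddle and an N2-O4 distance of 1.36 Å at the path's end.

B: Now the bonds to H6. What of C6-H6?

A: The carbon side shows C6-H6 at 1.10 Å at the path's start against a C6-H6 distance of 1.31 Å at the saddle point. The forecast of 1.31 Å for C6-H6 turned out right to the printed digit.

B: And H6-O4?

A: On the oxygen side, the calculation sets an H6-O4 distance of 0.97 Å at the path's end beside H6-O4 of length 1.25 Å in the transition structure. The forecast of 1.19 Å for H6-O4 was 0.06 Å too short. Zero-point energy is missing from the electronic energies, and a hydrogen moves in this step. The drawing leaves out a hydrogen bond from a hydroxyl hydrogen that stays on its atom to a carbonyl oxygen (two bonds from N2), present at all three points.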